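`c1ccc(O[C@H:7]([CH2:4][CH:3]=[CH2:5])[CH:8]=[CH2:1])cc1>>c1ccc(O/[CH:7]=[CH:8]/[CH2:1][CH2:5][CH:3]=[CH2:4])cc1`

`O=[N+]([O-])[C@H:7]([CH2:4][CH:3]=[CH2:5])[CH:8]=[CH2:1]>>O=[N+]([O-])/[CH:7]=[CH:8]/[CH2:1][CH2:5][CH:3]=[CH2:4]`

Each of the two reactions drawn here, read from left to right, is a Cope rearrangement.

One group changes between the two starting materials: C7 carries a phenoxy group, an oxygen joined to a benzene ring, in the phenoxy member, and a nitro group, joined through its nitrogen, in the nitro member. Everything else in the two drawings is the same. Each molecule is an open chain of six carbons, running C5, C3, C4, C7, C8, C1, with a double bond at each end: C5-C3 and C8-C1. C4 is a methylene, and C7 is a stereocentre with one hydrogen. In both reactions, C5-C1 forms between the two chain ends and C4-C7 breaks in the middle of the chain. C3-C4 rises to a double bond, and C7-C8 rises to a double bond. C5-C3 drops to a single bond, and C8-C1 drops to a single bond. The changed group therefore sits directly on a reacting atom, at one end of the bond that breaks. Each product is again an open chain, now running C4, C3, C5, C1, C8, C7. It has a terminal double bond at one end and, at the other, the phenoxy or nitro group on a trans double bond.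

The numbers compared are electronic energies at B3LYP-D3(BJ)/def2-SVP; a barrier means, for both members, the height above the reactant at its lowest located minimum; the geometries come from the gas phase for both media; two barriers that lie 1.0 kcal/mol or less apart count as too close to call.

The phenoxy member comes to a barrier of 31.8 kcal/mol in the gas phase, the nitro member to one of 30.6 kcal/mol, a gap of 1.2 kcal/mol with the nitro member as the lower.

In a conductor-like polarizable continuum model of toluene the calculation gives 31.9 kcal/mol for the phenoxy member and 30.3 kcal/mol for the nitro member: the nitro member has the lower one, by 1.6 kcal/mol.

Between the gas phase and the conductor-like model of toluene the two barriers move by +0.1 kcal/mol (the phenoxy member) and -0.3 kcal/mol (the nitro member); the gap between the two, counted as the nitro member's barrier less the phenoxy member's, changes from -1.2 kcal/mol to -1.6 kcal/mol, by 0.4 kcal/mol.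

Over 249 counted pairs, made of 192 reactions of this class, the same change of medium moves a barrier by 0.1 kcal/mol in the median and a pair's gap by 0.1 kcal/mol, sizes without sign; eight of ten gaps move by 0.3 kcal/mol or less; where the gap is called in the gas phase, in 150 pairs, the order holds in the conductor-like model of toluene in 146, turns in none and is too close to call in 4; this pair is among those counted.

With a further pair of the class in view, what the gap is in the gas phase serves as the estimate in the conductor-like model of toluene, and 0.3 kcal/mol is what eight of ten keep within; a single barrier moves no further here than a gap: 0.1 kcal/mol in the median against 0.1 kcal/mol; none of these numbers says how accurate the continuum model is.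

This pair's gap moves by 0.4 kcal/mol, beyond the 0.3 kcal/mol that eight of ten keep; and the order stands: the lower barrier is the nitro member's in the gas phase and in the conductor-like model of toluene.

How often such an estimate holds was counted on some computed cases of the class; for further cases it may hold less often.

On the same geometries the more reliable ωB97M-V/def2-TZVP gives gas-phase barriers of 39.0 kcal/mol for the phenoxy member and 37.7 kcal/mol for the nitro member.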